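Start with the drawing: `C[C:5](=[O:8])/[C:4](N)=[C:1](/N)C[CH3:3]>>C/[C:5]([OH:8])=[C:4](\N)[C:1]1(N)C[CH2:3]1`. I read a structure like this by asking what sits where. C5 is the carbonyl carbon; it carries a methyl group and the oxygen O8, and it is joined to C4. C4 and C1 are the two ends of the carbon-carbon double bond, and each bears an amino group. C1 also carries an ethyl group. C3 is the end carbon of that ethyl group, and H3 is one of its hydrogens.

Now compare the two sides. Two bonds form, C1-C3 and O8-H3, and one breaks, C3-H3. The hydrogen passes from the end of the ethyl group to the oxygen, and C5 ends up with a hydroxyl group. C1, C3 and the carbon between them make a three-membered ring. C5-O8 drops to a single bond, C4-C5 rises to a double bond, and C1-C4 drops to a single bond. At the saddle point the reacting atoms form a ring of six atoms.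

The saddle point and the minima on both sides were optimised at B3LYP-D3(BJ)/def2-SVP in the gas phase; the other levels are single points on those geometries. How high is the barrier for this step, and how far does that figure differ from level to level? What of the reaction energy?

Here energies are given in electronic energy at B3LYP-D3(BJ)/def2-SVP in the gas phase, unless something else is named, and a barrier is counted from the minimum at the reactant end of the path. The calculation finds a barrier in electronic energy above the minimum at the reactant end of the path at B3LYP-D3(BJ)/def2-SVP in the gas phase that comes to 58.5 kcal/mol. Between the two ends of the step lies a reaction energy in electronic energy between the minima at the two ends of the path at B3LYP-D3(BJ)/def2-SVP in the gas phase that comes to 39.2 kcal/mol.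

Next is B3LYP/def2-SVP, a single point on the geometries already in hand. Here the step has a barrier in electronic energy above the minimum at the reactant end of the path at B3LYP/def2-SVP//B3LYP-D3(BJ)/def2-SVP in the gas phase that comes to 58.9 kcal/mol. Its companion figure is a reaction energy in electronic energy between the minima at the two ends of the path at B3LYP/def2-SVP//B3LYP-D3(BJ)/def2-SVP in the gas phase that comes to 39.2 kcal/mol. What does the dispersion term do to the barrier? At B3LYP-D3(BJ)/def2-SVP, in electronic energy, the D3(BJ) dispersion term moves the barrier, counted from the minimum at the reactant end of the path, by 0.4 kcal/mol, which counts as about the same.

One level remains, and it brings another functional and another basis set to the same geometries. On these single points the step has a barrier in electronic energy above the minimum at the reactant end of the path at M06-2X/def2-TZVP//B3LYP-D3(BJ)/def2-SVP in the gas phase that comes to 57.6 kcal/mol. For the two ends there is a reaction energy in electronic energy between the minima at the two ends of the path at M06-2X/def2-TZVP//B3LYP-D3(BJ)/def2-SVP in the gas phase that comes to 31.2 kcal/mol. How far does this barrier stand from the one we began with? Set against B3LYP-D3(BJ)/def2-SVP, M06-2X/def2-TZVP//B3LYP-D3(BJ)/def2-SVP moves the barrier, counted from the minimum at the reactant end of the path, by 0.9 kcal/mol, which counts as about the same, both in electronic energy in the gas phase.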